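Study notes: one saddle point, several barriers. The step as drawn: `C=C[C:1](C(=O)OC)=[N+:8]=[N-:7].c1cc([C:9]#[CH:5])co1>>C=C[C@:1]1(C(=O)OC)[N:8]=[N:7][C:9](c2ccoc2)=[CH:5]1`. C1 carries two groups, a vinyl group and an ester group, and it is bonded to N8, with N7 at the end of the diazo unit. On the other partner, C9 carries the furan ring, and C5 is the terminal alkyne carbon with its hydrogen. Reading across the arrow, C1-C5 and N7-C9 are the two new bonds. C1-N8 drops to a single bond. C1 has no hydrogen, and in the product it ends up with four single bonds, to the vinyl group, the ester group, N8 and C5. C5 keeps its hydrogen and C9 keeps the furan ring.

As drawn, from left to right, this step is a 1,3-dipolar cycloaddition of a diazo compound to an alkyne.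

What would one say from the structures alone? The forecaster reasoned that conjugation with the furan ring and the vinyl group would ease the barrier somewhat. The forecaster argued that a strong alkyne pi bond and a dipole that must bend would still keep the step from being fast. For the energy of the whole step, the forecaster reasoned that two pi bonds would become two sigma bonds and that this should release energy. The forecaster judged that the quaternary C1 would deny the new ring any further payoff and that this would cap the energy released.

Now for numbers, and the convention comes before anything else: unless something else is named, barriers are counted from the separated molecules and given in electronic energy, in the gas phase, at ωB97M-V/def2-TZVP//B3LYP-D3(BJ)/def2-SVP. On that footing the calculation arrives at a barrier of 20.0 kcal/mol above the separated molecules, in electronic energy at ωB97M-V/def2-TZVP//B3LYP-D3(BJ)/def2-SVP in the gas phase. The blind forecast of 19.0 kcal/mol for the barrier in electronic energy above the separated molecules at ωB97M-V/def2-TZVP//B3LYP-D3(BJ)/def2-SVP in the gas phase turned out 1.0 kcal/mol too low, which counts as a hit.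

Next question: where does the count start? The two partners also form a complex at the reactant end of the path, and that gives a second starting point. The same saddle point stands at a barrier of 25.3 kcal/mol above the complex of the two partners, in electronic energy at ωB97M-V/def2-TZVP//B3LYP-D3(BJ)/def2-SVP in the gas phase. On the level of the geometry itself, counted from the complex of the two partners the barrier in electronic energy at B3LYP-D3(BJ)/def2-SVP in the gas phase is 7.6 kcal/mol higher than counted from the separated molecules. Keep basis-set superposition in mind: with a double-zeta basis, partners that sit close use each other's basis functions, so the complex and the saddle point both come out a few kcal/mol too low relative to the separated molecules.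

Now the level of theory, with the structures left untouched. One set of structures, the saddle point and the minima on both sides as optimised at B3LYP-D3(BJ)/def2-SVP, gives a barrier in electronic energy above the separated molecules in the gas phase of 16.1 kcal/mol at B3LYP-D3(BJ)/def2-SVP, 22.1 kcal/mol at B3LYP/6-31G(d), 19.3 kcal/mol at B3LYP-D3(BJ)/def2-TZVP, 15.4 kcal/mol at PBE0-D3(BJ)/def2-SVP and 20.0 kcal/mol at ωB97M-V/def2-TZVP. Taking the level of the geometry as reference, in electronic energy in the gas phase, the change from B3LYP-D3(BJ)/def2-SVP to B3LYP/6-31G(d)//B3LYP-D3(BJ)/def2-SVP raises the barrier, counted from the separated molecules, by 6.0 kcal/mol. Likewise, in electronic energy in the gas phase, the change from B3LYP-D3(BJ)/def2-SVP to B3LYP-D3(BJ)/def2-TZVP//B3LYP-D3(BJ)/def2-SVP raises the barrier, counted from the separated molecules, by 3.2 kcal/mol. For the remaining comparison, in electronic energy in the gas phase, the change from B3LYP-D3(BJ)/def2-SVP to PBE0-D3(BJ)/def2-SVP//B3LYP-D3(BJ)/def2-SVP moves the barrier, counted from the separated molecules, by 0.7 kcal/mol: the two values count as about the same.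

Continuum solvent comes last. To begin with, at B3LYP-D3(BJ)/def2-SVP, in electronic energy, a conductor-like polarizable continuum model of acetonitrile in place of the gas phase raises the barrier, counted from the separated molecules, by 1.9 kcal/mol, and at B3LYP-D3(BJ)/def2-SVP, in electronic energy, the SMD (solvation model based on density) continuum model of acetonitrile in place of the gas phase raises the barrier, counted from the separated molecules, by 1.1 kcal/mol. Then, at B3LYP-D3(BJ)/def2-SVP, in electronic energy, a conductor-like polarizable continuum model of toluene in place of the gas phase raises the barrier, counted from the separated molecules, by 1.1 kcal/mol, and at B3LYP-D3(BJ)/def2-SVP, in electronic energy, the SMD (solvation model based on density) continuum model of toluene in place of the gas phase moves the barrier, counted from the separated molecules, by 0.6 kcal/mol: the two values count as about the same.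

Last, where the step leads: the product `C=C[C@@]1(C(=O)OC)C=C(c2ccoc2)N=N1`. The path closes with a -37.3 kcal/mol reaction energy between the minima at the two ends of the path, in electronic energy at ωB97M-V/def2-TZVP//B3LYP-D3(BJ)/def2-SVP in the gas phase. The same two minima also carry a -31.1 kcal/mol reaction energy between the minima at the two ends of the path, in electronic energy at B3LYP-D3(BJ)/def2-SVP in the gas phase. The separated sides show a -44.0 kcal/mol reaction energy between the separate, relaxed molecules of the two sides, in electronic energy at ωB97M-V/def2-TZVP//B3LYP-D3(BJ)/def2-SVP in the gas phase. The blind forecast of -36.0 kcal/mol for the reaction energy in electronic energy between the separate, relaxed molecules of the two sides at ωB97M-V/def2-TZVP//B3LYP-D3(BJ)/def2-SVP in the gas phase turned out 8.0 kcal/mol too high.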